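`O=[C:6]1[CH2:3][C:9](c2ncco2)=[C:8](c2ccccc2)[CH2:2][O:5]1>>O=[C:6]=[O:5].c1ccc([C:8]([C:9](c2ncco2)=[CH2:3])=[CH2:2])cc1`

`COC(=O)[C:9]1=[C:8](c2ccccc2)[CH2:2][O:5][C:6](=O)[CH2:3]1>>COC(=O)[C:9]([C:8](c1ccccc1)=[CH2:2])=[CH2:3].O=[C:6]=[O:5]`

Each of the two reactions drawn here, read from left to right, is a retro-hetero-Diels-Alder loss of carbon dioxide from a 3,6-dihydro-2-pyranone to a diene.

The oxazol-2-yl member and the methoxycarbonyl member share the same core: a six-membered cyclic ester with one carbon-carbon double bond in the ring and a phenyl group on that double bond. Read round the ring, the carbonyl carbon C6 is bonded to the methylene carbon C3, C3 to C9, C9 by the double bond to C8, C8 to the methylene carbon C2, C2 to the ring oxygen O5, and O5 back to C6. The phenyl group stands on C8. In both reactions two bonds break, C3-C6 and C2-O5, and no bond forms between atoms that were apart. C6 departs with O5 and its carbonyl oxygen, and O5-C6 rises to a double bond. In the remaining chain of four carbons, C3-C9 and C8-C2 each rise to a double bond, and C9-C8 drops to a single bond. The products are carbon dioxide and a conjugated diene with C3 and C2 as its methylene ends. The one group that is changed sits on C9. In the oxazol-2-yl member it is a five-membered ring holding one nitrogen and one oxygen, joined through the carbon between them; in the methoxycarbonyl member it is an ester group, joined through its carbonyl carbon. C9 keeps its neighbours C3 and C8, and neither breaking bond touches it. It stands directly next to C3, which loses its bond to C6.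

Which barrier is the lower is said only for gaps over 1.0 kcal/mol; both levels use one set of geometries, optimised at B3LYP-D3(BJ)/def2-SVP; the zero of both barriers is the reactant at its lowest located minimum; the kind of energy and the medium stay the same throughout: electronic energy, in the gas phase.

At B3LYP-D3(BJ)/def2-SVP one finds a barrier of 42.1 kcal/mol for the oxazol-2-yl member and of 43.8 kcal/mol for the methoxycarbonyl member: the two lie 1.7 kcal/mol apart, and the oxazol-2-yl member has the lower barrier.

The oxazol-2-yl member's barrier stands at 38.9 kcal/mol and the methoxycarbonyl member's at 40.7 kcal/mol at B3LYP-D3(BJ)/def2-TZVP; the oxazol-2-yl member's is the lower by 1.8 kcal/mol.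

The barriers move by -3.2 kcal/mol for the oxazol-2-yl member and by -3.1 kcal/mol for the methoxycarbonyl member between B3LYP-D3(BJ)/def2-SVP and B3LYP-D3(BJ)/def2-TZVP; taken as the methoxycarbonyl member's barrier less the oxazol-2-yl member's, the gap is +1.7 kcal/mol at B3LYP-D3(BJ)/def2-SVP and +1.8 kcal/mol at B3LYP-D3(BJ)/def2-TZVP, a move of 0.1 kcal/mol.

With 387 pairs of 306 reactions of this class counted, a gap moves by 0.4 kcal/mol in the median where a barrier moves by 3.0 kcal/mol (sizes alone), and by 0.8 kcal/mol or less in eight pairs of ten; where the gap is called at B3LYP-D3(BJ)/def2-SVP, in 267 pairs, the order holds at B3LYP-D3(BJ)/def2-TZVP in 244, turns in none and is too close to call in 23; this pair is one of those counted.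

For a further pair of this class, the estimate of the gap at B3LYP-D3(BJ)/def2-TZVP is the gap at B3LYP-D3(BJ)/def2-SVP, to within 0.8 kcal/mol in eight cases of ten; against a gap's 0.4 kcal/mol, a barrier's own median move is 3.0 kcal/mol: twice as much or more; how true either level is lies outside these numbers.

The gap of this pair moves by 0.1 kcal/mol, which lies within the 0.8 kcal/mol that covers eight cases of ten; the oxazol-2-yl member has the lower barrier at B3LYP-D3(BJ)/def2-SVP and at B3LYP-D3(BJ)/def2-TZVP alike: the order holds.

How often such an estimate holds was counted on some computed cases of the class; for further cases it may hold less often.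

B3LYP-D3(BJ)/def2-TZVP puts the barriers too low: on the same geometries ωB97M-V/def2-TZVP gives 48.6 kcal/mol for the oxazol-2-yl member and 49.4 kcal/mol for the methoxycarbonyl member. By those values the two barriers are too close to rank.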